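In `C/[N+:7]([O-:2])=[CH:8]/C#N.c1coc([C:9]#[N:1])n1>>C[N:7]1[O:2][C:9](c2ncco2)=[N:1][C@@H:8]1C#N`, N7 of the left-hand molecule carries a methyl group and O2, and C8, bonded to it, carries a hydrogen and a cyano group. The right-hand molecule has its cyano carbon C9 attached to a five-membered ring, at the ring carbon that lies between the ring oxygen and the ring nitrogen. N1 is the terminal nitrogen of that cyano group, and the cyano group on C8 stays intact in the drawn product. As drawn, from left to right, this step is a 1,3-dipolar cycloaddition of a nitrone to a cyano group. Two bonds form, C8-N1 and O2-C9, and N7-C8 drops to a single bond. In the drawn product, N7, O2, C9, N1 and C8 make up a new five-membered ring with a double bond between C9 and N1.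

At the saddle point the reacting atoms form a ring of five atoms. That saddle point and the minima on both sides were optimised at B3LYP-D3(BJ)/def2-SVP in the gas phase, and every other level is a single point on those geometries. How high is the barrier to closing this ring, how much energy separates the two sides, and how far do these numbers differ from level to level?

Unless something else is named, an energy here is an electronic energy at B3LYP-D3(BJ)/def2-SVP in the gas phase and a barrier is counted from the separated molecules. The optimised structures themselves carry a barrier that comes to 13.7 kcal/mol above the separated molecules, in electronic energy at B3LYP-D3(BJ)/def2-SVP in the gas phase. Between the two sides of the step stands a reaction energy that comes to -22.5 kcal/mol between the separate, relaxed molecules of the two sides, in electronic energy at B3LYP-D3(BJ)/def2-SVP in the gas phase.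

A second functional on the same basis set returns a barrier that comes to 15.5 kcal/mol above the separated molecules, in electronic energy at ωB97X-D/def2-SVP//B3LYP-D3(BJ)/def2-SVP in the gas phase. To those single points belongs a reaction energy that comes to -28.8 kcal/mol between the separate, relaxed molecules of the two sides, in electronic energy at ωB97X-D/def2-SVP//B3LYP-D3(BJ)/def2-SVP in the gas phase. In electronic energy in the gas phase, the change from B3LYP-D3(BJ)/def2-SVP to ωB97X-D/def2-SVP//B3LYP-D3(BJ)/def2-SVP raises the barrier, counted from the separated molecules, by 1.8 kcal/mol.

The next single points keep that functional and take another basis set, with a barrier that comes to 18.3 kcal/mol above the separated molecules, in electronic energy at ωB97X-D/6-311+G(d,p)//B3LYP-D3(BJ)/def2-SVP in the gas phase. The two sides of the step are then separated by a reaction energy that comes to -23.8 kcal/mol between the separate, relaxed molecules of the two sides, in electronic energy at ωB97X-D/6-311+G(d,p)//B3LYP-D3(BJ)/def2-SVP in the gas phase. In electronic energy in the gas phase, the change from B3LYP-D3(BJ)/def2-SVP to ωB97X-D/6-311+G(d,p)//B3LYP-D3(BJ)/def2-SVP raises the barrier, counted from the separated molecules, by 4.6 kcal/mol.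

On that basis set, a further functional brings a barrier that comes to 15.7 kcal/mol above the separated molecules, in electronic energy at M06-2X/6-311+G(d,p)//B3LYP-D3(BJ)/def2-SVP in the gas phase. Its companion for the two sides is a reaction energy that comes to -25.8 kcal/mol between the separate, relaxed molecules of the two sides, in electronic energy at M06-2X/6-311+G(d,p)//B3LYP-D3(BJ)/def2-SVP in the gas phase. In electronic energy in the gas phase, the change from B3LYP-D3(BJ)/def2-SVP to M06-2X/6-311+G(d,p)//B3LYP-D3(BJ)/def2-SVP raises the barrier, counted from the separated molecules, by 2.0 kcal/mol.

The remaining functional, with a basis set of its own, delivers a barrier that comes to 14.6 kcal/mol above the separated molecules, in electronic energy at PBE0-D3(BJ)/def2-TZVP//B3LYP-D3(BJ)/def2-SVP in the gas phase. The same single points contain a reaction energy that comes to -26.5 kcal/mol between the separate, relaxed molecules of the two sides, in electronic energy at PBE0-D3(BJ)/def2-TZVP//B3LYP-D3(BJ)/def2-SVP in the gas phase. In electronic energy in the gas phase, the change from B3LYP-D3(BJ)/def2-SVP to PBE0-D3(BJ)/def2-TZVP//B3LYP-D3(BJ)/def2-SVP moves the barrier, counted from the separated molecules, by 0.9 kcal/mol: the two values count as about the same.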